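`CC(C)/[N:7]=[C:8](\C)[N-:4][N+:5]#[C:3]C`

Groups at the reacting atoms, as drawn: N7 carries an isopropyl group, C8 next to it carries a methyl group, and C3 carries a methyl group too: `CC(C)/[N:7]=[C:8](\C)[N-:4][N+:5]#[C:3]C>>CC(C)[n:7]1[c:3](C)[n:5][n:4][c:8]1C`. The step drawn here, read from left to right, is a ring closure of an N-imidoyl nitrile imine to a 4H-1,2,4-triazole. The reactant is an open chain running C3, N5, N4, C8, N7, with C3 and N7 as its two ends. N5 wears the formal positive charge and N4 the formal negative one. C3-N5 is drawn as a triple bond, N4 links to C8 by a single bond, and C8-N7 is drawn as a double bond. The one bond that forms is C3-N7, which joins the two chain ends and closes a five-membered ring. Around that ring the drawn bonds shift: C3-N5 drops to a double bond, N4-C8 rises to a double bond, and C8-N7 drops to a single bond. In the product `C[c:8]1[n:4][n:5][c:3](C)[n:7]1C(C)C` both formal charges are gone, and N7, bearing its isopropyl group, now stands between C3 and C8 in the ring. Both barriers count from the reactant at its lowest located minimum, at B3LYP-D3(BJ)/def2-SVP in the gas phase, with geometries and harmonic frequencies of that level; in this class one molecule passes through the saddle point. The zero-point energy is the vibrational energy left at absolute zero; the saddle point's share less the starting point's is added to the electronic barrier. This step's barrier goes from 4.6 kcal/mol in electronic energy to 4.2 kcal/mol with zero-point energy: by -0.4 kcal/mol. Four in five of 33 counted steps of the class show a correction from -0.7 kcal/mol to -0.4 kcal/mol, median -0.5 kcal/mol; this step's correction lies at the upper end of that range. With 0.5 kcal/mol taken off, the electronic barrier met the barrier with zero-point energy within 0.2 kcal/mol in at least four of five counted steps; the same serves for a further step of the class. On this step the rule predicts 4.1 kcal/mol, the calculation finds 4.2 kcal/mol, 0.1 kcal/mol away, inside the margin.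

How often such an estimate holds was counted on some computed cases of the class; for further cases it may hold less often.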